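As drawn, the reactant `C/[N:5]=[C:8](\C)[N:9](C)[CH:3](C)C` carries an isopropyl group on the amino nitrogen N9, attached through its central carbon C3. N9 also bears a methyl group and is singly bonded to C8. C8 holds a methyl group of its own and a double bond to N5, and N5 carries one methyl group. In the product `C/[N:9]=[C:8](/C)[N:5](C)[CH:3](C)C` the isopropyl group sits on N5, and the double bond of C8 goes to N9. Two bonds therefore change as drawn: C3-N5 forms and C3-N9 breaks. Within the amidine unit, N9-C8 rises to a double bond and C8-N5 drops to a single bond. The reacting atoms C3, N5, C8 and N9 form a ring of four atoms at the transition state. Both nitrogen atoms have the same kind of substituent, one methyl group each, and the same carbon is handed from one to the other.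

The forecaster reasoned that the two sides of the reaction are electronically almost alike, so that C3 should bridge the two nitrogen atoms evenly. It therefore expected the two partial bonds to be almost equal in length, and it expected neither to be further along than the other in bond order change. On the barrier, the forecaster argued that the two methyl groups on C3 would stabilise a partial positive charge on the migrating carbon. The forecaster judged that a four-membered arrangement with two stretched bonds to carbon should nonetheless be costly, and that nothing in the molecule would offer relief.

The geometry of the saddle point comes next. The calculation gives 2.25 Å for C3-N5 and 2.22 Å for C3-N9 at the transition state. On the forming bond: the forecast of 2.12 Å for C3-N5 was 0.13 Å too short, which counts as a hit. On the breaking bond: the forecast of 2.10 Å for C3-N9 was 0.12 Å too short, which counts as a hit.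

How far has each bond come? For what follows, by bond order is meant the Wiberg bond order in the IAO basis, by charge the IAO charge, at B3LYP-D3(BJ)/def2-SVP on the data set's geometries. The calculation gives a C3-N5 bond order of 0.37 at the transition state and a C3-N9 bond order of 0.35. Counted as shares of the whole change, C3-N5 stands at 38% of its change in bond order, and C3-N9 stands at 64% of its change in bond order. On the two changing bonds: the blind forecast that the two bonds would be equally far along at the transition state does not hold: C3-N9 is further along than C3-N5 at the transition state. On the position of the saddle point between the two sides, the two forming and breaking bonds have made 51% of their change in bond order on average at the transition state, and the transition state is central. The amidine unit itself shows an N9-C8 bond order of 1.45 at the transition state and a C8-N5 bond order of 1.47. The question of charge on the migrating carbon is answered by C3 with a charge of 0.08 e, set between N9 with a charge of -0.35 e and N5 with a charge of -0.36 e.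

Only now does the height of the saddle point come into view. Throughout, energies are given in electronic energy at B3LYP-D3/TZVP in the gas phase, unless something else is named, and a barrier is counted from the reactant as the data set optimised it on its own. Bond orders and charges are ours, at B3LYP-D3(BJ)/def2-SVP on the geometries of the RGD1 data set; the energies are that set's own, at B3LYP-D3/TZVP; the set assigned the saddle point to this reaction with a trained classifier, and it reports no path followed from it at a DFT level. What is shown, then, is a set of stationary structures with their energies. For the forward direction the calculation gives a barrier in electronic energy at B3LYP-D3/TZVP in the gas phase (above the reactant as the data set optimised it on its own) that comes to 63.2 kcal/mol. On this quantity: the blind forecast of 52.0 kcal/mol for the barrier in electronic energy at B3LYP-D3/TZVP in the gas phase (above the reactant as the data set optimised it on its own) was 11.2 kcal/mol too low. The comparison of the two sides comes out as a 0.0 kcal/mol reaction energy in electronic energy at B3LYP-D3/TZVP in the gas phase (between the molecules of the two sides, each as the data set optimised it on its own). For the way back the calculation gives a 63.2 kcal/mol reverse barrier in electronic energy at B3LYP-D3/TZVP in the gas phase (above the product as the data set optimised it on its own).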